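`C1C[C:7]([CH3:6])=[C:5]([C:9](C2CC2)=[O:2])C1>>C1C[C:7](=[CH2:6])/[C:5](=[C:9](/C2CC2)[OH:2])C1`

`N#C[C:9]([C:5]1=[C:7]([CH3:6])CCC1)=[O:2]>>N#C/[C:9](=[C:5]1\CCC[C:7]1=[CH2:6])[OH:2]`

Read from left to right, both reactions drawn here are of one class: each is a [1,5] sigmatropic shift of hydrogen from a methyl group, cis to the carbonyl group, to the oxygen of an enone or enal, giving a dienol.

One group is swapped between the two structures: the cyclopropyl member has a cyclopropyl ring on C9, and the cyano member has a cyano group there. Everything else in the two drawings is identical. Each reactant is built on a five-membered carbon ring with one double bond in the ring. On that double bond, C7 carries a methyl group, whose carbon is C6, and C5 carries the carbonyl carbon C9, whose oxygen is O2. In both members one hydrogen changes place: the H6-O2 bond forms and the H6-C6 bond breaks. The double bonds shift along the chain of atoms between C6 and O2: C6-C7 rises to a double bond, C7-C5 drops to a single bond, C5-C9 rises to a double bond and C9-O2 drops to a single bond. The changed group sits on C9, an atom of that chain, next to O2, which takes up H6. Each product is a dienol, with a hydroxyl group on C9, where O2 carries the former H6, and with C6 as a methylene end on C7. The cyclopropyl or cyano group stays on C9.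

Both members' barriers are counted from the reactant at its lowest located minimum; the geometries come from B3LYP-D3(BJ)/def2-SVP for both kinds of energy, the harmonic frequencies from the same level; two barriers that lie 1.0 kcal/mol or less apart count as too close to call; all barriers here come from one level, B3LYP-D3(BJ)/def2-SVP, in the gas phase; zero-point-corrected means that the zero-point energy of the harmonic vibrations is added to the electronic energy.

In electronic energy, the cyclopropyl member has a barrier of 29.6 kcal/mol and the cyano member one of 28.1 kcal/mol; the gap is 1.5 kcal/mol, and the lower barrier is the cyano member's.

In the zero-point-corrected energy the calculation gives 26.9 kcal/mol for the cyclopropyl member and 25.5 kcal/mol for the cyano member; the gap is 1.4 kcal/mol, and the lower barrier is the cyano member's.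

Between electronic energy and the zero-point-corrected energy the two barriers move by -2.7 kcal/mol (the cyclopropyl member) and -2.6 kcal/mol (the cyano member): the gap (the cyano member's barrier less the cyclopropyl member's) goes from -1.5 kcal/mol to -1.4 kcal/mol and so moves by 0.1 kcal/mol.

With 199 pairs of 138 reactions of this class counted, barriers move by 2.7 kcal/mol in the median, gaps by 0.1 kcal/mol, each taken without its sign; in eight of ten pairs the gap moves by 0.1 kcal/mol at most; the order that is called in electronic energy, in 77 pairs, stands in the zero-point-corrected energy in 73, is turned round in none and is too close to call in 4; the class's count takes in this pair too.

Should a further pair of this class come up, what the gap is in electronic energy serves as the estimate in the zero-point-corrected energy, and eight of ten stay within 0.1 kcal/mol of that; the barriers themselves move at least twice as far: 2.7 kcal/mol in the median against 0.1 kcal/mol; the 0.1 kcal/mol comes from the spread of the gaps' moves and says nothing of the error of the harmonic treatment.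

Here the gap moves by 0.1 kcal/mol, which is within the allowance of 0.1 kcal/mol; the order of the two holds, with the cyano member the lower in electronic energy as in the zero-point-corrected energy.

How often such an estimate holds was counted on some computed cases of the class; for further cases it may hold less often.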